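The propyl member is drawn as `CCC[C@H:8]([CH2:9][CH:5]=[CH2:1])[CH:3]=[CH2:2]>>CCC/[CH:8]=[CH:3]\[CH2:2][CH2:1][CH:5]=[CH2:9]`, and the phenoxy member as `c1ccc(O[C@@H:8]([CH2:9][CH:5]=[CH2:1])[CH:3]=[CH2:2])cc1>>c1ccc(O/[CH:8]=[CH:3]\[CH2:2][CH2:1][CH:5]=[CH2:9])cc1`. Taken from left to right as drawn, the one reaction is a Cope rearrangement and so is the other.

One group on C8 separates the two structures: a propyl group in the propyl member, and a phenoxy group, bound to C8 through its oxygen, in the phenoxy member. On the left-hand side of each reaction stands an open-chain diene. Its carbon C8 bears that group, a vinyl group built from C3 and C2, and an allyl group built from C9, C5 and C1, with C3-C2 and C1-C5 as the double bonds. On the right-hand side stands another open-chain diene, whose chain runs from C8 through C3, C2, C1 and C5 to C9, with C8-C3 and C5-C9 as the double bonds. The changes are the same in both members. The new bond C1-C2 forms and C9-C8 breaks. C3-C2 drops to a single bond, as does C1-C5. C8-C3 rises to a double bond, as does C5-C9. The varied group therefore sits directly on an atom whose bonds change, on both sides: on C8, the end of the breaking bond C9-C8 on the left-hand side and one end of the double bond C8-C3 on the right-hand side.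

The level B3LYP-D3(BJ)/def2-SVP and the gas phase are common to the four reaction energies; structures are not part of the comparison: reactants and products are those of B3LYP-D3(BJ)/def2-SVP, and so are the harmonic frequencies; a reaction energy is, for both members, the difference between the reactant and the product, each at its lowest located minimum, left-hand side subtracted from right-hand side; two reaction energies within 1.0 kcal/mol of each other are too close to call; otherwise the more negative one is named as the lower; in the free energies the temperature is 298.15 K and each molecule is an ideal gas at 1 atm.

Taken in electronic energy, the reaction energy is -1.3 kcal/mol in the propyl member's case and -3.9 kcal/mol in the phenoxy member's; the difference comes to 2.6 kcal/mol, and the lower value belongs to the phenoxy member.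

In free energy, -1.1 kcal/mol is computed as the reaction energy of the propyl member, -3.3 kcal/mol as that of the phenoxy member: the phenoxy member is lower in reaction energy by 2.2 kcal/mol.

The difference, the phenoxy member's reaction energy less the propyl member's, is itself a reaction energy: that of a formal exchange, the phenoxy member's reaction run forwards and the propyl member's run backwards.

The propyl member's reaction energy shifts by +0.2 kcal/mol between electronic energy and free energy; the phenoxy member's shifts by +0.6 kcal/mol; the difference was -2.6 kcal/mol and becomes -2.2 kcal/mol: a change of 0.4 kcal/mol.

For 218 pairs from 172 reactions of the class, the median shift of a reaction energy is 0.6 kcal/mol in size, the median change of a difference 0.7 kcal/mol; eight in ten differences change by 1.1 kcal/mol or less; a lower member is named in electronic energy in 157 pairs; in free energy that member stays lower in 135, gives way in none, and the call is too close in 22; this pair was itself counted.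

If a further pair from the class is to be judged, the difference in electronic energy is kept as the estimate in free energy, with 1.1 kcal/mol either way covering eight cases out of ten; the ranking is kept in 135 of 157 ranked pairs; single reaction energies are shifted no more than differences in this class: 0.6 kcal/mol against 0.7 kcal/mol in the median; what is measured is the change of the kind of energy, not the error of the harmonic treatment.

This pair: a change of 0.4 kcal/mol in the difference, within the 1.1 kcal/mol that covers eight pairs in ten; the ranking is the same both times: the phenoxy member lies lower in electronic energy and in free energy.

How often such an estimate holds was counted on some computed cases of the class; for further cases it may hold less often.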